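We start at the reactant end of the path, before any bond has started to change, with the reaction as drawn: `[CH2:7]=[CH:8][CH2:9][O:1][C:2]#[N:6]>>[CH2:7]([CH:8]=[CH2:9])[N:6]=[C:2]=[O:1]`. As drawn, from left to right, this step is a [3,3]-sigmatropic rearrangement of an allylic cyanate or thiocyanate to an isocyanate or isothiocyanate.

On the left stands `[CH2:7]=[CH:8][CH2:9][O:1][C:2]#[N:6]`, an allylic cyanate, and it pays to read it atom by atom, the way one reads a starting material before weighing it out. The terminal methylene carbon C7 is double-bonded to C8. C8 carries one hydrogen and is singly bonded to C9. C9 is a methylene carbon joined to O1, O1 is joined to C2, and C2 ends in a triple bond to N6. The molecule is an open chain of six heavy atoms, with an alkene at one end and a cyano group on oxygen at the other. Every one of those six atoms takes part in the step.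

On the right stands `[CH2:9]=[CH:8][CH2:7][N:6]=[C:2]=[O:1]`, the allylic isocyanate. The atoms are the same, but they are wired differently: C7 now carries N6, the carbon-carbon double bond now joins C8 and C9, and N6, C2 and O1 make up the isocyanate group, with a double bond on each side of C2.

Reading across the arrow, N6-C7 forms: this new bond joins the nitrogen end of the cyano group to the terminal alkene carbon. O1-C9 breaks, and the allyl chain parts from oxygen. Four other bonds change order. C2-O1 rises to a double bond, and C9-C8 rises to a double bond. N6-C2 drops to a double bond, and C8-C7 drops to a single bond. The two ends of the allyl chain trade jobs: C9 starts as the carbon on the heteroatom and ends as the alkene terminus, and C7 does the reverse.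

The reacting atoms bear nothing beyond hydrogen. C7 and C9 each carry two hydrogens, C8 carries one, and O1, C2 and N6 carry none. The allyl chain has no alkyl group, no aryl group and no ester group on it, so this is the bare parent skeleton. At the saddle point the reacting atoms form a ring of six atoms: O1, C2, N6, C7, C8 and C9.

A bond's progress is the share made of its change in Wiberg bond order from end to end of the path; the energies, electronic, in the gas phase, at B3LYP-D3(BJ)/def2-SVP, count from the minimum at the reactant end of the path. 15.6 kcal/mol up to the saddle point, -30.6 kcal/mol from end to end of the path. At the saddle point N6-C7 measures 2.40 Å (bond order 0.20) and O1-C9 measures 2.00 Å (bond order 0.37). 39%: so far, on the mean, the two forming and breaking bonds have come at the saddle point; over 162 steps of the class, computed alike, the median is 38%, and the middle eight tenths run from 34% to 41%: this step lies inside that span. Halved at the median of their reaction energies, -29.8 kcal/mol, these steps show a median of 36% at the saddle points of the more downhill half and of 40% in the other half: in this class the bonds have come less far at the saddle points of the more downhill steps; this step is of the more downhill half. Its class beside two others computed alike, in the order of their median reaction energies; each gives that median and the median of how far the bonds have come at the saddle points: an epoxidation of an alkene by a peracid (the Prilezhaev reaction), 120 steps: -52.6 kcal/mol, 28%; this step's class, 162 steps: -29.8 kcal/mol, 38%; a loss of carbon monoxide from a furan-2,3-dione to an alpha-oxoketene, 158 steps: +18.8 kcal/mol, 69%.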